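I start with what is drawn. The reactant is `C1[N:4]=[C:3]1[O:8][CH2:6][CH3:1]`. A three-membered ring holds a methylene carbon, N4 and C3. C3 is doubly bonded to N4 inside that ring. C3 also carries O8, and O8 carries an ethyl group: C6 is the methylene on oxygen, C1 is the methyl end, and H1 is one of the hydrogens on C1.

The products are `C1[NH:4][C:3]1=[O:8]` and `[CH2:1]=[CH2:6]`. I read off the changes. N4-H1 forms. C1-H1 breaks. C6-O8 breaks. C6-C1 rises to a double bond. C3-O8 rises to a double bond. C3-N4 drops to a single bond. I count the atoms involved: C1, H1, N4, C3, O8, C6. At the transition state the reacting atoms form a ring of six atoms.

What would one expect from the structures alone? The forecaster pictured a hydrogen shift around that ring that should need no intermediate, with everything expected to happen across one saddle. The forecaster reasoned that the nitrogen should take up the hydrogen more readily than an ester oxygen would, so the climb was expected to be eased. The forecaster argued that the small ring should align the nitrogen imperfectly with the new carbonyl group, and it reasoned that the unactivated ethyl group should give C6-O8 no special weakening. The barrier was therefore expected to fall in the usual range of such thermal fragmentations, eased by the nitrogen. On sequence, the forecaster reasoned from the mistaken premise that the nitrogen lone pair should push the double bond toward oxygen (in the reactant that lone pair lies outside the π system, and π donation runs from oxygen toward nitrogen), so C6-O8 was expected to stretch before C1-H1 changes. The forecaster thought that all reacting bonds would be partial at the saddle, so the saddle was expected near the middle of the path.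

Now I walk the path. I fix my conventions: what follows is electronic energy at B3LYP-D3(BJ)/def2-SVP in the gas phase wherever nothing else is named, with each barrier counted from the minimum at the reactant end of the path. Also, charges are IAO charges and bond orders are Wiberg bond orders in the IAO basis.

I stop near the reactant end and look at the gap between H1 and N4 and at the bond from the ethyl group to oxygen. There, at 24% of the stretch of the path in which the bonds change the electronic energy at B3LYP-D3(BJ)/def2-SVP in the gas phase is 28.4 kcal/mol above the minimum at the reactant end of the path, with N4-H1 at 1.80 Å (bond order 0.08), C1-H1 at 1.11 Å (0.85), C6-O8 at 1.74 Å (0.73).

Where is the top? The calculation answers that the transition state lies at 64% of the stretch of the path in which the bonds change. The climb to that point comes out as a 43.4 kcal/mol barrier in electronic energy above the minimum at the reactant end of the path at B3LYP-D3(BJ)/def2-SVP in the gas phase. With single-point energies on the same geometries I get a 48.6 kcal/mol barrier in electronic energy above the minimum at the reactant end of the path at ωB97M-V/def2-TZVP//B3LYP-D3(BJ)/def2-SVP in the gas phase. For the height, the blind forecast of 40.0 kcal/mol for the barrier in electronic energy above the minimum at the reactant end of the path at B3LYP-D3(BJ)/def2-SVP in the gas phase lies 3.4 kcal/mol under the calculated value.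

How does the saddle sit among the bond changes? The blind forecast that the transition state would be central holds: judged by how far the bond changes have come, the transition state is central.

Next I go to the product end and check where H1 now sits and how far apart C6 and O8 are. In the computed path, at 97% of the stretch of the path in which the bonds change the electronic energy at B3LYP-D3(BJ)/def2-SVP in the gas phase is 23.7 kcal/mol above the minimum at the reactant end of the path, with N4-H1 at 1.05 Å (bond order 0.83), C1-H1 at 1.91 Å (0.06), C6-O8 at 2.22 Å (0.08).

Is there any pause along the way? The blind forecast that the path would run in one stage holds: along the path the bonds change in one stage.

One question remains, the sequence of the two breaking bonds. I look at their midpoints: C6-O8 reaches half of its change at 58% of the stretch of the path in which the bonds change, and C1-H1 reaches half of its change at 64% of that stretch. On that sequence, the blind forecast that C6-O8 would change before C1-H1 along the path has the numbers leaning for it: they put C6-O8 ahead, though not by enough on every measure for a firm call.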